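What does this silicon-bearing cyanate do when it rearranges, and how high is the barrier on the way?

Let us begin with the reaction as drawn: `CO[Si](OC)(OC)[C@H:5]([CH:4]=[CH2:3])[O:7][C:9]#[N:6]>>CO[Si](OC)(OC)/[CH:5]=[CH:4]\[CH2:3][N:6]=[C:9]=[O:7]`. Stay on the left side for a moment. C5 carries one hydrogen, the trimethoxysilyl group, O7 and C4, so it is a stereocentre. C4 is joined by a double bond to C3, and C3 is the methylene end of that vinyl unit. O7 belongs to a cyanate group: it has a single bond to C9, and C9 has a triple bond to N6, which carries nothing else. The three methoxy groups stay on silicon, and silicon stays on C5 on both sides of the arrow, so those bonds are out of the question.

Now walk along the bonds from C3 and you pass C4, C5, O7 and C9 on your way to N6: six atoms in one chain. Turn to the right side of the arrow and compare the ends of that chain. N6-C3 forms and O7-C5 breaks: one bond made, one bond lost. The other four bonds change their order. C4-C3 drops to a single bond and C5-C4 rises to a double bond, so the carbon-carbon double bond has moved along the three-carbon unit. C9-O7 rises to a double bond and N6-C9 drops to a double bond, so the cyanate group has become an isocyanate group, now attached through N6. C5 is an alkene carbon on the right, still bearing silicon. All of this belongs to one step, and at the saddle point the reacting atoms form a ring of six atoms: C3, C4, C5, O7, C9 and N6.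

So how high is the pass over that saddle point?

Energies are electronic, at B3LYP-D3(BJ)/def2-SVP; the barrier is counted from the minimum at the reactant end of the path; each number in a solvent rests on single points at the gas-phase geometries and is set against the gas phase; 0.5 kcal/mol or less counts as about the same. The calculation gives this step a barrier of 10.2 kcal/mol in the gas phase. For acetonitrile, the conductor-like model lowers the barrier by 1.2 kcal/mol; SMD lowers it by 1.8 kcal/mol. For toluene, the conductor-like model lowers the barrier by 0.7 kcal/mol; SMD lowers it by 1.1 kcal/mol. Between the two solvents in the conductor-like model the barrier differs by 0.5 kcal/mol, which counts as about the same. By charge is meant the IAO charge. The labelled atoms are the six of the chain as drawn, C3, C4, C5, N6, O7 and C9; at them N6-C3 forms, O7-C5 breaks, C9-O7 and C5-C4 rise to double bonds, C4-C3 drops to a single bond and N6-C9 drops to a double bond. Signs aside, the labelled atoms bear 0.16 e more charge at the transition state than at the reactant end of the path. Of every 100 steps computed alike whose labelled atoms bear over 0.10 e more charge, signs aside, at the transition state, acetonitrile in the conductor-like model lowers the barrier in 64, leaves it about the same in 20 and raises it in 16: this step is one of the 64 with the lower barrier; in SMD acetonitrile lowers this step's barrier.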